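`[CH3:5][OH:9].COC[C:8](CC(C)C)=[O:7]`

The carbon that takes up a hydrogen in this step, C8, is the carbonyl carbon of the ketone `COC[C:8](=[O:7])CC(C)C`. It is doubly bonded to O7 and carries two different carbon groups, a methoxymethyl group on one side and an isobutyl group on the other. Both neighbours of C8 are methylene carbons: one is bonded to the ether oxygen of the methoxymethyl group, and the other is joined to the branching carbon of the isobutyl group. As drawn, C8 bears no hydrogen. The other partner, methanol `[CH3:5][OH:9]`, has a single carbon, C5, which bears three hydrogens, H5 among them, and the hydroxyl oxygen O9, which carries H9. C5 therefore bears no carbon group at all. The reaction as drawn is `[CH3:5][OH:9].COC[C:8](CC(C)C)=[O:7]>>[CH2:5]=[O:9].COC[C@H:8](CC(C)C)[OH:7]`. The step drawn here, read from left to right, is an uncatalysed transfer of two hydrogens from an alcohol to a carbonyl group.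

The labels give the account of the step. H5 leaves carbon C5 and arrives on carbon C8: H5-C5 breaks and H5-C8 forms. H9 leaves oxygen O9 and arrives on oxygen O7: O9-H9 breaks and H9-O7 forms. Two bonds thus form and two break, and all four are bonds to hydrogen. Methanol gives up one hydrogen from its carbon and one from its oxygen, and the ketone takes up one on its carbon and one on its oxygen. On neither side of the arrow does a bond join a heavy atom of one molecule to a heavy atom of the other. In the same step C5-O9, a single bond in methanol, rises to a double bond, which gives formaldehyde `[CH2:5]=[O:9]`. C8-O7 drops to a single bond, which gives the secondary alcohol `COC[C@@H:8]([OH:7])CC(C)C`. In that alcohol C8 bears four different groups: the former H5, the hydroxyl oxygen O7 with the former H9 on it, the methoxymethyl group and the isobutyl group. It is a stereocentre, drawn in one configuration. The methoxymethyl and isobutyl groups stand unchanged on both sides of the arrow, and the ether oxygen takes no part in the bond changes.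

How far a bond has come means the share that it has made of its change in Wiberg bond order between the path's two ends; energies are electronic, at B3LYP-D3(BJ)/def2-SVP, in the gas phase, counted from the complex of the two partners. The barrier comes to 33.9 kcal/mol, the reaction energy to +12.2 kcal/mol. At the saddle point H5-C8 measures 1.34 Å (bond order 0.45), H9-O7 measures 1.15 Å (bond order 0.48), H5-C5 measures 1.33 Å (bond order 0.48) and O9-H9 measures 1.24 Å (bond order 0.39). There the four forming and breaking bonds have come 52% of their way on the mean; in its class, 93 steps computed alike, the median is 51% and eight of ten lie between 48% and 53%: this step lies at the upper edge of that span, within a point of its end. Up to a reaction energy of +5.8 kcal/mol, their median, these steps make up the less uphill half, with saddle points at a median of 50%; the other half at 52%: in this class the bonds have come less far at the saddle points of the less uphill steps; this step is of the more uphill half. Three classes computed alike, in the order of their median reaction energies, each with that median and with the median of how far the bonds have come at its saddle points: a 1,3-dipolar cycloaddition of an azide to an alkyne, 154 steps: -66.5 kcal/mol, 22%; a 1,3-dipolar cycloaddition of a nitrone to an alkene, 399 steps: -20.2 kcal/mol, 39%; this step's class, 93 steps: +5.8 kcal/mol, 51%. On a next step of this step's class allow for 3 points to either side of the class's median: eight of ten or more of its steps lie within that; less far the less uphill that next step is.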